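The question is which bonds change in `CC(=O)[C:7]#[N+:3][S-:5].C1C[C:6](=[O:4])C1>>CC(=O)[C:7]1=[N:3][S:5][C:6]2(CCC2)[O:4]1`, and what margin belongs on the barrier of a further step of its class. As drawn, from left to right, this step is a 1,3-dipolar cycloaddition of a nitrile sulfide to a carbonyl group.

Two bonds have to be made, C7-O4 and S5-C6, and no bond has to break outright; O4-C6 drops to a single bond, and C7-N3, triple in the nitrile sulfide, stands double in the product. The nitrile sulfide `CC(=O)[C:7]#[N+:3][S-:5]` carries an acetyl group on C7; C7 is bonded to N3, which bears the formal positive charge, and N3 is bonded to S5, which bears the formal negative charge. The ketone `[O:4]=[C:6]1CCC1` is cyclobutanone: its carbonyl carbon C6 carries O4 and stands in a four-membered ring of carbons, between two methylene groups. In the product `CC(=O)[C:7]1=[N:3][S:5][C:6]2(CCC2)[O:4]1`, C7, N3, S5, C6 and O4 make a five-membered ring, and neither N3 nor S5 bears a formal charge. C6 belongs to both that ring and the four-membered ring, bonded to O4, S5 and the two methylene groups.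

No structure was relaxed in a solvent model: each such model acts on the gas-phase geometries as they are; barriers are told in electronic energy, at B3LYP-D3(BJ)/def2-SVP; the zero of every barrier is the separated molecules. This step has a barrier of 4.2 kcal/mol in the gas phase and one of 6.5 kcal/mol in a conductor-like polarizable continuum model of toluene: a change of +2.3 kcal/mol. Taking the 52 counted steps of the class together, this change of medium moves the barrier by +1.9 kcal/mol in the median; +1.2 kcal/mol to +2.7 kcal/mol covers eight of ten steps; this step, itself counted, lies within that span. With a further step of the class in view, to get the barrier in the conductor-like model of toluene, add 1.9 kcal/mol to the one in the gas phase; the margin on that is 0.8 kcal/mol, the farthest that the span runs from its median; what the margin covers is the shift's spread among the counted steps, not a model's error. Taking this step as the case, 4.2 kcal/mol plus 1.9 kcal/mol is 6.1 kcal/mol, beside 6.5 kcal/mol computed in the conductor-like model of toluene; the gap, 0.4 kcal/mol, lies inside the margin; had nothing been added, 2.3 kcal/mol would lie between the two.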